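How do I read this step from its drawing, and what barrier goes with it?

Start with the groups on the ring, as the reaction draws them: `c1coc([C:8]2=[CH:4][C@H:1]([B:5]3OCCO3)[CH:7]=[CH:3]2)c1>>c1coc([C:8]2=[CH:3][C@@H:7]([B:5]3OCCO3)[CH:1]=[CH:4]2)c1`. The reactant has a five-membered carbon ring with two double bonds and one saturated carbon. That saturated carbon is C1, and it holds a hydrogen and the boron atom B5. The boron belongs to a second five-membered ring, made up of boron, two oxygens and two carbons. On either side of C1 stand C4 and C7, each with a hydrogen of its own. C7 is double-bonded to C3, which also has a hydrogen, and C4 is double-bonded to C8, which carries a furan ring, attached through a carbon next to the furan oxygen.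

The step drawn here, read from left to right, is a [1,5]-sigmatropic shift of a boryl group around a cyclopentadiene ring. The two sides of this step are mirror images of one molecule, which a drawing without stereo marks does not show: the step is degenerate.

Now the bonds. B5-C1 breaks and B5-C7 forms. C7-C3 drops to a single bond, C8-C4 drops to a single bond, C1-C4 rises to a double bond and C3-C8 rises to a double bond. In the product, C7 is the saturated ring carbon and bears B5 and its hydrogen, while C1 now bears its hydrogen alone.

Electronic energies in the gas phase, barriers from the reactant at its lowest located minimum; both levels on geometries from B3LYP-D3(BJ)/def2-SVP. The barrier of this step: 14.7 kcal/mol at B3LYP/def2-SVP; 14.2 kcal/mol at B3LYP-D3(BJ)/def2-SVP; the move, -0.5 kcal/mol. In its class the 92 steps computed alike have a median move of +0.1 kcal/mol; eight of ten are found in the span from -0.9 kcal/mol to +0.8 kcal/mol: this step lies inside that span. In the median the class hardly moves, by +0.1 kcal/mol: what matters is the allowance; the class's median added to the barrier at B3LYP/def2-SVP estimates the barrier at B3LYP-D3(BJ)/def2-SVP for a next step computed alike, 1.0 kcal/mol being the allowance: eight of ten or more of the steps counted came within the allowance. The bare distance between this step's two barriers is 0.5 kcal/mol; the class's median added gives a sum of 14.8 kcal/mol, 0.6 kcal/mol away: within the allowance; here the barrier at B3LYP/def2-SVP taken as it is lies nearer than the sum. The 92 steps counted do not include this step.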